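In `[H]/N=C(/N)[CH2:8]/[C:2]([OH:9])=[CH:7]/C` the carbon C2 bears the hydroxyl oxygen O9, is doubly bonded to C7 and is singly bonded to the methylene carbon C8. C7 carries a hydrogen and a methyl group. C8 links the enol unit to the amidine carbon, which holds an amino group and an imino group. In the product `[H]/N=C(/N)[CH2:8][CH:7](C)/[C-:2]=[O+:9]/[H]` the methylene carbon is attached to C7, and C2 keeps two neighbours only, C7 and O9; it is drawn with a negative formal charge, and O9, still bearing its hydrogen, with a positive one. The methylene carbon with its amidine group thus migrates from one end of the former double bond to the other. C8-C7 forms and C8-C2 breaks. C2-C7 drops to a single bond, and C2-O9 rises to a double bond. At the saddle point the reacting atoms C8, C2 and C7 form a ring of three atoms. The saddle point and the minima on both sides of it were optimised at B3LYP-D3(BJ)/def2-SVP; every other level enters as a single point on those structures.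

How high is the barrier of this shift, and how does the number move when the level changes? The convention comes before the numbers: barriers are counted from the minimum at the reactant end of the path; unless something else is named they are given in electronic energy, in the gas phase, at B3LYP-D3(BJ)/def2-SVP. For the migration of C8 the calculation gives a barrier of 79.1 kcal/mol in electronic energy above the minimum at the reactant end of the path at B3LYP-D3(BJ)/def2-SVP in the gas phase. The next level gives a barrier of 77.6 kcal/mol in electronic energy above the minimum at the reactant end of the path at M06-2X/def2-TZVP//B3LYP-D3(BJ)/def2-SVP in the gas phase. The third level gives a barrier of 76.6 kcal/mol in electronic energy above the minimum at the reactant end of the path at ωB97M-V/def2-TZVP//B3LYP-D3(BJ)/def2-SVP in the gas phase.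

What separates the two minima in energy? At the geometry's own level the calculation gives a reaction energy of 48.4 kcal/mol in electronic energy between the minima at the two ends of the path at B3LYP-D3(BJ)/def2-SVP in the gas phase. The same levels then follow in the same order, with a reaction energy of 48.3 kcal/mol in electronic energy between the minima at the two ends of the path at M06-2X/def2-TZVP//B3LYP-D3(BJ)/def2-SVP in the gas phase. The third value is a reaction energy of 45.7 kcal/mol in electronic energy between the minima at the two ends of the path at ωB97M-V/def2-TZVP//B3LYP-D3(BJ)/def2-SVP in the gas phase.

There remain the shifts of the barrier against the level of the geometry. According to the calculation, set against B3LYP-D3(BJ)/def2-SVP, M06-2X/def2-TZVP//B3LYP-D3(BJ)/def2-SVP lowers the barrier, counted from the minimum at the reactant end of the path, by 1.5 kcal/mol, both in electronic energy in the gas phase. According to the calculation, set against B3LYP-D3(BJ)/def2-SVP, ωB97M-V/def2-TZVP//B3LYP-D3(BJ)/def2-SVP lowers the barrier, counted from the minimum at the reactant end of the path, by 2.5 kcal/mol, both in electronic energy in the gas phase.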